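How high is the barrier when an aromatic ring swings past its neighbour about the bond that joins them? The origin of the energies and coordinates is OrbMol v2, which is a neural network potential. The first structure, case A, is `[c:3]1(-[n:7]2[c:6]3c(c(CC)[n:8]2)S(=O)(NC(C)=[N:5]3)=O)[c:4](Cl)cc(Cl)c[c:1]1[Cl:2]`, in which N7 of a pyrazole ring is bonded to C3 of a benzene ring that holds a further chlorine opposite C3. The pyrazole ring carries an ethyl group on the carbon beside N8 and is fused to a ring containing N5, a methyl-bearing carbon and a sulfonyl group. Next to the axis of case A, C4 bears a chlorine, C1 bears a chlorine, C6 belongs to a fused ring and N8 is bare. The second structure, case B, is `[cH:9]1[c:13]2[c:11]([n:16]oc2c(Cl)c(c1)OCC(O)=O)-[c:10]1[cH:12]ccc[c:15]1Cl`, in which C11 of a benzene-fused isoxazole ring is bonded to C10 of a benzene ring. The fused benzene ring holds H9 on the carbon beside C13, and on its far side it carries a chlorine and an ether chain ending in a carboxylic acid. Next to the axis of case B, N16 is bare, C13 belongs to a fused ring, C12 bears a hydrogen and C15 bears a chlorine. The third structure, case C, is `c1[c:21]2c(ccc1)[nH][c:18]([c:17]2-[c:24]1[n:22]c2ccccc2n[c:19]1Cl)/[CH:23]=C/C(OC)=O`, in which C17 of an indole is bonded to C24 of a quinoxaline. An alkene chain with H23 on C23 ends in a methyl ester. Around C17-C24 of case C, C19 bears a chlorine, N22 is bare, C18 bears an alkene or imine carbon and C21 belongs to a fused ring. Each shows the passage of two joined aromatic rings through a common plane. Each path runs from a start through a saddle point to an end, and the atoms flanking each axis meet in pairs along the way. Going through the plane brings C6 of case A past C1 and N8 past C4. The twist of one ring against the other of case A is about 80° at the start, 5° in the transition state and about 80° at the end. In this structure N5 is the nitrogen on C6, and Cl2 is the chlorine on C1. At the transition state, where C6 of case A meets C1, N5···Cl2 is down to 2.79 Å. In the flat form of case B C13 lines up with C12, and N16 with C15. At the start the angle between the two ring planes of case B is about 60°, at the transition state 0°, at the end about 55°. Where C13 of case B passes C12, H9···H12 closes to 1.83 Å at the transition state. Going through the plane brings C18 of case C past N22 and C21 past C19. The twist of one ring against the other of case C moves from about 55° through 3° at the saddle point to about 55°. Where C18 of case C passes N22, H23···N22 closes to 2.42 Å in the transition state. The group joined through C23-C18 of case C turns as well. Each molecule has one computed transition state here, and others may exist. With the motions laid out, how do the barriers rank across the set? The potential aims to copy ωB97M-V with def2-TZVPD. Energies are taken at the start, at the saddle point and at the end of each path. Barriers count from the first minimum, as gas-phase electronic energy. The end minus the start of case A comes to 0.1 kcal/mol, and the two count as level. End minus start of case B is 0.2 kcal/mol, too little to call one the lower. The end of case C lies at 0.0 kcal/mol against the start, which counts as level. The saddle points yield a barrier of 4.9 kcal/mol for case B and an 11.1 kcal/mol barrier for case C. The remaining path gives a 30.7 kcal/mol barrier for case A. One starting conformer of each molecule was followed. Placed in sequence, the values give a single ranking. From the lowest barrier to the highest the order is case B, case C, case A. The flanking atoms, the ring types and the side groups all change from structure to structure. These are different molecules, so a gap in barrier need not come from the axis alone.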